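For the step `C[C:1]#[C:5]C.c1cncc([S:7][OH:9])c1>>C/[CH:1]=[C:5](\C)[S@@:7](c1cccnc1)=[O:9]`, how high is the barrier at each level of theory available, what reaction energy goes with it, and how far do the numbers differ from level to level?

Two bonds have to be made, C1-H9 and C5-S7, and one has to be broken, O9-H9. In the structures on the left, H9 sits on O9, and S7 is bonded to O9 and to the six-membered ring that carries the nitrogen; C1 and C5 are joined by a triple bond, and each bears a methyl group. On the right, the former H9 sits on C1, S7 is bonded to C5, and C1-C5 is drawn as a double bond. O9 stays on S7, now drawn with a double bond to it. As drawn, from left to right, this step is a syn addition of a sulfenic acid to an alkyne over five centres, giving the vinyl sulfoxide.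

Two questions stay open once the bonds are read off. How high does the saddle point lie above the two starting molecules, and where does the product side stand against them? The saddle point and the minima on both sides were optimised at B3LYP-D3(BJ)/def2-SVP, and each further level is a single point on those geometries.

The answer starts at the level of the optimisation. The setting, unless another is named: electronic energy, B3LYP-D3(BJ)/def2-SVP, the gas phase, with a barrier measured from the separated molecules. For the climb to the saddle point, the calculation gives a barrier of 10.7 kcal/mol above the separated molecules, in electronic energy at B3LYP-D3(BJ)/def2-SVP in the gas phase. For the step as a whole, it yields a -21.8 kcal/mol reaction energy between the separate, relaxed molecules of the two sides, in electronic energy at B3LYP-D3(BJ)/def2-SVP in the gas phase.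

The next level to take is M06-2X/6-311+G(d,p). What does it give for the same two quantities? The climb to the saddle point comes out as a barrier of 19.7 kcal/mol above the separated molecules, in electronic energy at M06-2X/6-311+G(d,p)//B3LYP-D3(BJ)/def2-SVP in the gas phase. For the step as a whole, the figure is a -17.0 kcal/mol reaction energy between the separate, relaxed molecules of the two sides, in electronic energy at M06-2X/6-311+G(d,p)//B3LYP-D3(BJ)/def2-SVP in the gas phase. How large is the shift in the barrier? Set against B3LYP-D3(BJ)/def2-SVP, M06-2X/6-311+G(d,p)//B3LYP-D3(BJ)/def2-SVP raises the barrier, counted from the separated molecules, by 9.0 kcal/mol; both barriers are in electronic energy in the gas phase.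

The remaining level is ωB97X-D/def2-SVP, and the same questions go to it. The climb to the saddle point comes out as a barrier of 15.8 kcal/mol above the separated molecules, in electronic energy at ωB97X-D/def2-SVP//B3LYP-D3(BJ)/def2-SVP in the gas phase. For the step as a whole, the figure is a -21.0 kcal/mol reaction energy between the separate, relaxed molecules of the two sides, in electronic energy at ωB97X-D/def2-SVP//B3LYP-D3(BJ)/def2-SVP in the gas phase. What is the shift here? Set against B3LYP-D3(BJ)/def2-SVP, ωB97X-D/def2-SVP//B3LYP-D3(BJ)/def2-SVP raises the barrier, counted from the separated molecules, by 5.1 kcal/mol; both barriers are in electronic energy in the gas phase. Outside that comparison, ωB97M-V/def2-TZVP, which benchmarks usually find more accurate, gives this step a barrier of 16.5 kcal/mol and a reaction energy of -27.5 kcal/mol on the same geometries.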